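In `c1cc([C:6]#[CH:9])co1.C1CO[BH:5]O1>>c1cc([C:6](=[CH2:9])[B:5]2OCCO2)co1`, the reacting carbons are the two ends of a triple bond: C6 carries a furan ring, attached at a ring carbon that has no bond to the ring oxygen, and C9 carries one hydrogen. The boron partner is a five-membered ring made of B5, two oxygens and two methylene carbons. B5 has an oxygen on each side, and its one remaining substituent is H5. As drawn, from left to right, this step is a hydroboration of an alkyne by a free monomeric borane, boron and hydrogen adding to one side over four centres. Of the two alkyne carbons, C6, the one bearing the furan ring, takes the boron, and the terminal C9 takes the hydrogen. The C6-B5 bond forms, the C9-H5 bond forms and the B5-H5 bond breaks, all in the same step, and C6-C9 goes from a triple bond to a double bond. In the product C6 bears the furan ring and the boron ring on a double bond, and C9 is a methylene end holding its original hydrogen and the former H5. Electronic energies in the gas phase, barriers from the separated molecules; both levels on geometries from B3LYP-D3(BJ)/def2-SVP. Between M06-2X/def2-TZVP and ωB97M-V/def2-TZVP this step's barrier moves by -0.5 kcal/mol: from 34.2 kcal/mol to 33.7 kcal/mol. The class's own record, 126 steps computed alike: a median move of -0.7 kcal/mol, eight of ten from -1.6 kcal/mol to -0.2 kcal/mol: this step lies inside that span. In size the class's median move, -0.7 kcal/mol, stays under the allowance, so the allowance matters more; take what M06-2X/def2-TZVP gives for the barrier of a next step computed alike, add the class's median, and the result estimates the ωB97M-V/def2-TZVP barrier within an allowance of 0.9 kcal/mol: of the steps counted, eight of ten or more bear that out. On this step itself the barrier at M06-2X/def2-TZVP lies 0.5 kcal/mol from the one at ωB97M-V/def2-TZVP; the median added brings it to 33.5 kcal/mol, 0.2 kcal/mol away: within the allowance. This step belongs to the 126 steps counted.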